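Let us begin with what sits on the reacting atoms: `C[C:1]#[N+:9][CH2-:8].C[C:4]#[C:7]c1ccc(C#N)cc1>>C[C:1]1=[N:9][CH2:8][C:4](C)=[C:7]1c1ccc(C#N)cc1`. In the first partner, `[CH2-:8][N+:9]#[C:1]C`, C1 carries a methyl group and is bound to N9, which bears the formal positive charge, while C8 is a methylene end with the formal negative charge. In the second partner, `C[C:4]#[C:7]c1ccc(C#N)cc1`, C4 carries a methyl group and C7 carries a benzene ring with a cyano group in the para position. We mark two new bonds on the board: C1-C7 forms and C8-C4 forms. C7-C4 and C1-N9 are each drawn triple on the left and double on the right. The product, `CC1=NCC(C)=C1c1ccc(C#N)cc1`, has a five-membered ring.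

The step drawn here, read from left to right, is a 1,3-dipolar cycloaddition of a nitrile ylide to an alkyne.

How high is the climb along this arrow? The forecaster judged the nitrile ylide to be a highly reactive partner. The forecaster reasoned that the aryl ring with its cyano group should lower the empty orbital of the alkyne and so bring the barrier down relative to a plain alkyl alkyne. The methyl group on C4 was expected to add only mild resistance.

And what lies at the far end of the arrow? The forecaster expected a negative reaction energy. It reasoned that two pi bonds should be traded for two strong carbon-carbon sigma bonds. It thought one of those pi components should be a weak one. It expected the product to gain from a conjugated ring system with the aryl group.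

Now we need numbers. Energies are given in electronic energy at ωB97M-V/def2-TZVP//B3LYP-D3(BJ)/def2-SVP in the gas phase, unless something else is named, and a barrier is counted from the complex of the two partners. For the bare climb the calculation finds a barrier in electronic energy above the complex of the two partners at ωB97M-V/def2-TZVP//B3LYP-D3(BJ)/def2-SVP in the gas phase that comes to 12.5 kcal/mol. The blind forecast of 9.0 kcal/mol for the barrier in electronic energy above the complex of the two partners at ωB97M-V/def2-TZVP//B3LYP-D3(BJ)/def2-SVP in the gas phase came out 3.5 kcal/mol too low.

All the figures that come next belong to this same saddle point. We bring in the vibrations one term at a time. With zero-point energy included we have a barrier in electronic energy with zero-point energy above the complex of the two partners at ωB97M-V/def2-TZVP//B3LYP-D3(BJ)/def2-SVP in the gas phase that comes to 12.5 kcal/mol. Going from electronic energy to electronic energy with zero-point energy at B3LYP-D3(BJ)/def2-SVP in the gas phase moves the barrier, counted from the complex of the two partners, by 0.0 kcal/mol, which counts as about the same.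

The enthalpy of activation is the difference in enthalpy between the saddle point and its starting point, with the vibrational and thermal terms counted at both ends. For this quantity we write a barrier in enthalpy above the complex of the two partners at ωB97M-V/def2-TZVP//B3LYP-D3(BJ)/def2-SVP in the gas phase that comes to 11.7 kcal/mol. Going from electronic energy to enthalpy at B3LYP-D3(BJ)/def2-SVP in the gas phase moves the barrier, counted from the complex of the two partners, by 0.8 kcal/mol, which counts as about the same.

Free energy is the next line on the board, and there we write a barrier in free energy (harmonic, 1 atm) above the complex of the two partners at ωB97M-V/def2-TZVP//B3LYP-D3(BJ)/def2-SVP in the gas phase that comes to 14.7 kcal/mol. Going from electronic energy to free energy (harmonic, 1 atm) at B3LYP-D3(BJ)/def2-SVP in the gas phase raises the barrier, counted from the complex of the two partners, by 2.2 kcal/mol. Treating the low modes after Grimme gives a barrier in free energy (low modes after Grimme, 1 atm) above the complex of the two partners at ωB97M-V/def2-TZVP//B3LYP-D3(BJ)/def2-SVP in the gas phase that comes to 13.7 kcal/mol. Going from electronic energy to free energy (low modes after Grimme, 1 atm) at B3LYP-D3(BJ)/def2-SVP in the gas phase raises the barrier, counted from the complex of the two partners, by 1.2 kcal/mol.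

The standard state comes last. In the harmonic treatment we now have a barrier in free energy (harmonic, 1 M) above the complex of the two partners at ωB97M-V/def2-TZVP//B3LYP-D3(BJ)/def2-SVP in the gas phase that comes to 14.7 kcal/mol. With the low modes after Grimme we have a barrier in free energy (low modes after Grimme, 1 M) above the complex of the two partners at ωB97M-V/def2-TZVP//B3LYP-D3(BJ)/def2-SVP in the gas phase that comes to 13.7 kcal/mol.

Where does the step lead? Its end comes with a reaction energy in electronic energy between the minima at the two ends of the path at ωB97M-V/def2-TZVP//B3LYP-D3(BJ)/def2-SVP in the gas phase that comes to -90.3 kcal/mol. Beside it stands a reaction energy in electronic energy between the minima at the two ends of the path at B3LYP-D3(BJ)/def2-SVP in the gas phase that comes to -83.6 kcal/mol. The blind forecast of -65.0 kcal/mol for the reaction energy in electronic energy between the minima at the two ends of the path at ωB97M-V/def2-TZVP//B3LYP-D3(BJ)/def2-SVP in the gas phase came out 25.3 kcal/mol too high.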